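In `FC(F)[CH2:5][OH:6]` a difluoromethyl group sits on C5, which also bears H5 and the hydroxyl oxygen O6 with its hydrogen H6; in `COc1ccccc1[N:7]=[CH2:9]` an ortho-methoxyphenyl ring sits on N7, and C9 is a methylene end. The drawn change reads `FC(F)[CH2:5][OH:6].COc1ccccc1[N:7]=[CH2:9]>>FC(F)[CH:5]=[O:6].COc1ccccc1[NH:7][CH3:9]`. The step drawn here, read from left to right, is an uncatalysed transfer of two hydrogens from an alcohol to an imine. The bonds H5-C5 and O6-H6 break; H5-C9 and H6-N7 form. C5-O6 rises to a double bond, and C9-N7 drops to a single bond.

The forecaster reasoned that an uncatalysed transfer of both hydrogens between two molecules should be costly. It reasoned that moving H5 as a hydride would demand a short and constrained geometry with charge separation. It thought that the difluoromethyl group would disfavour positive character at C5 as H5 departed. It expected C9 to accept hydride well and the ortho-methoxyphenyl group to help the proton half by making N7 more basic. The forecaster judged that the costs would outweigh this help. For the overall energy, the forecaster reasoned that turning an imine into an amine should pay somewhat more than turning an aldehyde into an alcohol. It thought that a destabilised product aldehyde and a conjugated aryl imine would largely offset this, and it expected a slightly exothermic step.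

For the numbers that follow, unless something else is named, barriers are counted from the separated molecules and given in electronic energy, in the gas phase, at ωB97M-V/def2-TZVP//B3LYP-D3(BJ)/def2-SVP. The calculation places the saddle point at a 26.2 kcal/mol barrier above the separated molecules, in electronic energy at ωB97M-V/def2-TZVP//B3LYP-D3(BJ)/def2-SVP in the gas phase. The blind forecast of 36.0 kcal/mol for the barrier in electronic energy above the separated molecules at ωB97M-V/def2-TZVP//B3LYP-D3(BJ)/def2-SVP in the gas phase was 9.8 kcal/mol too high.

The first correction leaves a 24.7 kcal/mol barrier above the separated molecules, in electronic energy with zero-point energy at ωB97M-V/def2-TZVP//B3LYP-D3(BJ)/def2-SVP in the gas phase. The next kind of energy yields a 24.1 kcal/mol barrier above the separated molecules, in enthalpy at ωB97M-V/def2-TZVP//B3LYP-D3(BJ)/def2-SVP in the gas phase. The free energy of activation is the difference in free energy between the saddle point and the reactants in their standard state. The harmonic treatment gives a 37.5 kcal/mol barrier above the separated molecules, in free energy (harmonic, 1 atm) at ωB97M-V/def2-TZVP//B3LYP-D3(BJ)/def2-SVP in the gas phase. A separate treatment of the low modes gives a 38.5 kcal/mol barrier above the separated molecules, in free energy (low modes after Grimme, 1 atm) at ωB97M-V/def2-TZVP//B3LYP-D3(BJ)/def2-SVP in the gas phase. The other standard state yields a 35.6 kcal/mol barrier above the separated molecules, in free energy (harmonic, 1 M) at ωB97M-V/def2-TZVP//B3LYP-D3(BJ)/def2-SVP in the gas phase. Its low-mode partner is a 36.6 kcal/mol barrier above the separated molecules, in free energy (low modes after Grimme, 1 M) at ωB97M-V/def2-TZVP//B3LYP-D3(BJ)/def2-SVP in the gas phase.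

The kind of energy now stays fixed, and the method varies. One set of structures, the saddle point and the minima on both sides as optimised at B3LYP-D3(BJ)/def2-SVP, gives a barrier in electronic energy above the separated molecules in the gas phase of 14.8 kcal/mol at B3LYP-D3(BJ)/def2-SVP, 13.9 kcal/mol at PBE0-D3(BJ)/def2-SVP, 19.2 kcal/mol at PBE0-D3(BJ)/def2-TZVP and 26.2 kcal/mol at ωB97M-V/def2-TZVP. Starting from the level of the geometries, going from B3LYP-D3(BJ)/def2-SVP to PBE0-D3(BJ)/def2-SVP//B3LYP-D3(BJ)/def2-SVP, in electronic energy in the gas phase, moves the barrier, counted from the separated molecules, by 0.9 kcal/mol: the two values count as about the same. Going from B3LYP-D3(BJ)/def2-SVP to PBE0-D3(BJ)/def2-TZVP//B3LYP-D3(BJ)/def2-SVP, in electronic energy in the gas phase, raises the barrier, counted from the separated molecules, by 4.4 kcal/mol.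

The last question is where the step leads. The path shows a 2.1 kcal/mol reaction energy between the minima at the two ends of the path, in electronic energy at ωB97M-V/def2-TZVP//B3LYP-D3(BJ)/def2-SVP in the gas phase. It also shows a 3.2 kcal/mol reaction energy between the minima at the two ends of the path, in electronic energy at B3LYP-D3(BJ)/def2-SVP in the gas phase. The two sides have a -6.0 kcal/mol reaction energy between the separate, relaxed molecules of the two sides, in electronic energy at ωB97M-V/def2-TZVP//B3LYP-D3(BJ)/def2-SVP in the gas phase. The blind forecast of -3.0 kcal/mol for the reaction energy in electronic energy between the separate, relaxed molecules of the two sides at ωB97M-V/def2-TZVP//B3LYP-D3(BJ)/def2-SVP in the gas phase was 3.0 kcal/mol too high.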